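Two bonds have to be made in `[CH:6]#[N+:2][CH2-:3].C[C:5]#[C:1]C(F)F>>C[C:5]1=[C:1](C(F)F)[CH2:3][N:2]=[CH:6]1`, and none has to be broken: C6-C5 forms between the methine end of a three-atom chain and the alkyne carbon bearing the methyl group, and C3-C1 forms between the methylene end of that chain and the alkyne carbon bearing the difluoromethyl group. The chain is one reactant, an open molecule of C6, N2 and C3. C6 carries one hydrogen and a triple bond to N2, which has a formal positive charge; a single bond links N2 to C3, which carries two hydrogens and a formal negative charge. The other reactant is an alkyne with a methyl group on C5 and a difluoromethyl group on C1. The alkyne triple bond C5-C1 drops to a double bond. The product is a five-membered ring holding one nitrogen. In it N2 is free of formal charge and keeps a double bond to C6, and C3 is a ring methylene.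

30 reactions that we have computed ourselves make up a card (a summary in numbers, counted over reactions of one class) of this reaction's class: each is, as drawn, a 1,3-dipolar cycloaddition of a nitrile ylide to an alkyne; without exception they pair a nitrile ylide with a disubstituted alkyne. A barrier counts from the complex of the two partners; all energies are electronic, at ωB97M-V/def2-TZVP//B3LYP-D3(BJ)/def2-SVP in the gas phase. Half of the card's barriers lie under 13.1 kcal/mol, half over it; the middle eight tenths reach from 10.8 kcal/mol to 16.2 kcal/mol. On its own members, one left out at a time, the card's estimate errs by 1.7 kcal/mol on the mean and stays within two kcal/mol for 70% of them. The card's estimate for this reaction, made without it, comes to 13.2 kcal/mol. Computed, this reaction's barrier comes to 11.4 kcal/mol. Of the card's barriers eight in ten fill a range, and this one lies inside it. The estimate stands 1.8 kcal/mol too high, which is about as large as the 1.7 kcal/mol that the card errs by on the mean. At the saddle point, in eight of ten of the card's reactions C6-C5 measures between 2.33 Å and 2.51 Å; the card's estimate is 2.45 Å, the calculated length 2.45 Å; in eight of ten of the card's reactions C3-C1 measures between 2.42 Å and 2.63 Å; the card's estimate is 2.54 Å, the calculated length 2.49 Å. C3-C1 is the longer of the two forming bonds in the card's estimate and in the calculation alike.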